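Which bonds change between the reacting atoms of this nitrone and ethyne, and how high is the barrier of the step? The groups on and next to those atoms stand in the reaction as drawn: `C=CC[N+:7](=[CH2:4])[O-:6].[CH:8]#[CH:2]>>C=CC[N:7]1[CH2:4][CH:8]=[CH:2][O:6]1`. The step drawn here, read from left to right, is a 1,3-dipolar cycloaddition of a nitrone to an alkyne.

The nitrone holds three reacting atoms in a row: C4, N7 and O6. C4 is a methylene end, bearing two hydrogens, and it is double-bonded to N7. N7 carries the formal positive charge and has three neighbours: C4, O6 and the allyl group, which is attached through its saturated carbon. O6 carries the formal negative charge and is bonded to N7 alone. The carbon-carbon double bond of the allyl group bears no reaction label and is drawn the same on both sides. In ethyne, C8 and C2 are joined by a triple bond, and each of them bears one hydrogen and no other group.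

Two bonds form: C4-C8 joins the methylene end to one alkyne carbon, and O6-C2 joins the oxygen to the other. C4-N7 drops to a single bond, and C8-C2 drops to a double bond. N7 and O6 stay joined, and N7 keeps the allyl group. At the saddle point, the reacting atoms C4, N7, O6, C2 and C8 form a ring of five atoms.

The product is a neutral molecule with a new five-membered ring. C8 and C2 are its two alkene carbons, each still bearing one hydrogen; C4 is a ring methylene; O6 bridges N7 and C2; and N7 bears the allyl group as a neutral ring nitrogen.

In this class two molecules meet at the saddle point; level, geometries and harmonic frequencies: B3LYP-D3(BJ)/def2-SVP, gas phase; both barriers count from the separated molecules. Vibrations keep half a quantum each even at absolute zero: the zero-point energy; its change on the way to the saddle point goes into the barrier. 8.3 kcal/mol in electronic energy, 9.7 kcal/mol with zero-point energy: a correction of +1.4 kcal/mol. In the 203 reactions counted for this class the median correction is +1.1 kcal/mol, four in five from +0.8 kcal/mol to +1.4 kcal/mol. A margin of 0.3 kcal/mol around the electronic barrier plus 1.1 kcal/mol took in at least four in five of these reactions: keep it for a further reaction. Here: 9.4 kcal/mol by the sum, 9.7 kcal/mol by the calculation: 0.3 kcal/mol apart, inside the margin.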